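`[CoH:3]<-1(<-[P:2](C)(C)c2ccccc2)(<-[C-]#[O+])(<-[C-]#[O+])<-[CH2:4]=[CH:5]1Cn1n(c(c2c1ccc([N+](=O)[O-])c2)=O)Cc1ccccc1`

I start with the organic partner: an allyl group on a ring nitrogen of an indazolone that also carries a nitro group and a benzyl group, held side-on on Co3 through its alkene carbons C4 and C5. Here is the step: `[CoH:3]<-1(<-[P:2](C)(C)c2ccccc2)(<-[C-]#[O+])(<-[C-]#[O+])<-[CH2:4]=[CH:5]1Cn1n(c(c2c1ccc([N+](=O)[O-])c2)=O)Cc1ccccc1>>[Co:3](<-[P:2](C)(c1ccccc1)C)([C@@H:5]([CH3:4])Cn1n(c(c2cc(ccc21)[N+]([O-])=O)=O)Cc1ccccc1)(<-[C-]#[O+])<-[C-]#[O+]`. As drawn, the step is an insertion of an alkene into a cobalt-hydrogen bond that gives the branched alkyl. I turn to the metal. H3 sits on Co3 as a hydride. The ligands of Co3 at the start include dimethylphenylphosphine and two carbon monoxide ligands. P2 carries the phenyl group and the methyl groups of that phosphine. I will watch Co3, H3, C4 and C5. The rest of the molecule just rides along.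

The drawing leaves me some questions. Which spin do I take? How does the alkene lie against H3? Where does P2 stand on Co3? Does Co3 keep any hold on H3 and C4 after the step? OrbMol v2 (a neural network potential) provided the geometries and energies; OrbMol v2 aims to copy ωB97M-V/def2-TZVPD, and a small network taught at that level on like steps corrected both geometries and energies. C4-H3 forms, and Co3-H3 and Co3-C4 pass into an agostic contact. All three points were calculated with paired spins, as a singlet. At the start the alkene lies across the line from Co3 to H3, and at the transition state it is still partly turned. At the start P2 stands beside H3 on Co3, and at the end it still stands beside H3. At the end H3 and C4 are held by Co3 in an agostic contact that is not drawn.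

Now I take the lengths, with the new bond at the head of my list. C4-H3 is 1.62 Å at the saddle and 1.16 Å after the step. Co3-H3 moves from 1.47 Å before the step to 1.48 Å in the transition structure and to 1.77 Å after the step. Co3-C4 goes from 2.03 Å through 2.04 Å in the transition state to 2.22 Å. Next I check the alkene carbons. C5-C4 runs from 1.41 Å before the step to 1.43 Å at the saddle and to 1.51 Å after the step. At the transition state Co3-C5 is 2.01 Å, after the step 1.96 Å. Then I read the angles. At the transition state the angle C5-Co3-H3 comes to 81°, and the angle Co3-H3-C4 is 82° at the transition state.

Energies are all I have left. Gas-phase electronic energy is meant, counted from the first minimum. Going forward, I meet a 14.2 kcal/mol barrier. A single starting conformer lies behind the barrier. The step ends 1.2 kcal/mol above its start, and I note a barrier of 13.0 kcal/mol for the way back.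

I close with the limits of my picture. Forms with the ligands rearranged were not computed. No other reactive group of the molecule was tried. Zero-point energy is not part of the electronic energies, while a hydrogen moves in this step. The calculation did not choose which carbon ends on cobalt; the drawing set it.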